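Which bonds change, and between which labelled atoms, in the reaction `c1ccc(C/[CH:7]=[CH:6]\[O:8][CH2:3][C:1]#[CH:5])cc1>>c1ccc(C[C@@H:7]([CH:5]=[C:1]=[CH2:3])[CH:6]=[O:8])cc1`?

The ring of the reacting atoms at the saddle point has six atoms: C7, C6, O8, C3, C1 and C5. The step drawn here, read from left to right, is a propargyl Claisen-type [3,3]-sigmatropic rearrangement to an allene.

The reactant is an ether whose oxygen, O8, bears two carbon chains. On one side O8 is bonded to C6, which carries one hydrogen and a double bond to C7. C7 carries one hydrogen and a benzyl group, and the benzyl group and O8 are drawn cis across that double bond. On the other side O8 is bonded to C3, a methylene carbon, and C3 is bonded to C1. C1 is joined by a triple bond to C5, the terminal alkyne carbon, which carries one hydrogen. The phenyl ring of the benzyl group lies outside the reacting atoms.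

One bond forms and one breaks. The new bond, C7-C5, joins the carbon that bears the benzyl group to the terminal alkyne carbon. O8-C3 breaks, and this parts the oxygen from the methylene carbon. C6-O8 rises to a double bond, and C7-C6 drops to a single bond. C3-C1 rises to a double bond, and C1-C5 drops from a triple to a double bond. In the product, C6 carries its hydrogen and O8 as an aldehyde group, and C5, C1 and C3 form an allene with a methylene end at C3. C7 is a stereocentre, drawn with one configuration, and bears hydrogen, the benzyl group, C6 and C5.

In this class one molecule passes through the saddle point; level, geometries and harmonic frequencies: B3LYP-D3(BJ)/def2-SVP, gas phase; both barriers count from the reactant at its lowest located minimum. Vibrations keep half a quantum each even at absolute zero: the zero-point energy; its change on the way to the saddle point goes into the barrier. A correction of -1.8 kcal/mol leads from 27.4 kcal/mol in electronic energy to 25.6 kcal/mol with zero-point energy. Over 177 counted reactions of the class: a median of -1.8 kcal/mol, -2.0 kcal/mol to -1.1 kcal/mol for four in five. A margin of 0.7 kcal/mol around the electronic barrier less 1.8 kcal/mol took in at least four in five of these reactions: keep it for a further reaction. Here: 25.6 kcal/mol with the median correction, 25.6 kcal/mol by the calculation: 0.0 kcal/mol apart, inside the margin.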